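`COC[CH2:1][OH:6].C/[N:7]=[CH:8]/C1CC1`

Notes to self, for rereading later. Start with the drawing. In the alcohol, C1 carries O6, H1 and one more hydrogen, and its neighbouring carbon bears a methoxy group. O6 carries H6. In the imine, N7 has a methyl group and C8 has a cyclopropyl group.

The reaction as drawn: `COC[CH2:1][OH:6].C/[N:7]=[CH:8]/C1CC1>>COC[CH:1]=[O:6].C[NH:7][CH2:8]C1CC1`. As drawn, from left to right, this step is an uncatalysed transfer of two hydrogens from an alcohol to an imine. Reading the two sides against each other, H1-C1 and O6-H6 break, while H1-C8 and H6-N7 form. C1-O6 rises to a double bond and C8-N7 drops to a single bond.

Now the forecast from structures alone. The forecaster reasoned that the cycle would have to carry two partial bonds to hydrogen at once. It argued that C1 would be a poor source of hydrogen with no metal or acid to polarise the system. It judged that the methoxy, methyl and cyclopropyl groups would each have a weak effect on the barrier. For the energy of the whole step, the forecaster reasoned that reducing the carbon-nitrogen double bond would pay more than forming the carbonyl would cost. Losing the cyclopropyl conjugation should trim that gain, but the forecaster concluded that a net release of energy would remain.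

Time for the climb itself. From here on, what follows is electronic energy at ωB97M-V/def2-TZVP on geometries from B3LYP-D3(BJ)/def2-SVP in the gas phase, with each barrier counted from the separated molecules, wherever nothing else is named. The calculation gives a barrier that comes to 31.7 kcal/mol in electronic energy above the separated molecules at ωB97M-V/def2-TZVP//B3LYP-D3(BJ)/def2-SVP in the gas phase. The blind forecast of 42.0 kcal/mol for the barrier in electronic energy above the separated molecules at ωB97M-V/def2-TZVP//B3LYP-D3(BJ)/def2-SVP in the gas phase came out 10.3 kcal/mol too high.

Now the zero moves to the other starting point. There the path shows a barrier that comes to 36.4 kcal/mol in electronic energy above the complex of the two partners at ωB97M-V/def2-TZVP//B3LYP-D3(BJ)/def2-SVP in the gas phase. Next, the distance between the two zeros. Counted from the complex of the two partners the barrier in electronic energy at B3LYP-D3(BJ)/def2-SVP in the gas phase is 9.6 kcal/mol higher than counted from the separated molecules. One caution: in a basis of this size each partner borrows the other's basis functions once the two are close, which lowers the complex and the transition state by a few kcal/mol against the separated molecules (basis-set superposition).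

That closes the question of the zero, and the level of theory comes next. The barrier in electronic energy above the separated molecules in the gas phase, always with the saddle point and the minima on both sides as optimised at B3LYP-D3(BJ)/def2-SVP, comes to 21.3 kcal/mol at B3LYP-D3(BJ)/def2-SVP, 26.6 kcal/mol at B3LYP-D3(BJ)/def2-TZVP, 24.8 kcal/mol at ωB97X-D/def2-SVP and 31.7 kcal/mol at ωB97M-V/def2-TZVP. Taking one step at a time, going from B3LYP-D3(BJ)/def2-SVP to B3LYP-D3(BJ)/def2-TZVP//B3LYP-D3(BJ)/def2-SVP, in electronic energy in the gas phase, raises the barrier, counted from the separated molecules, by 5.3 kcal/mol. Likewise, going from B3LYP-D3(BJ)/def2-SVP to ωB97X-D/def2-SVP//B3LYP-D3(BJ)/def2-SVP, in electronic energy in the gas phase, raises the barrier, counted from the separated molecules, by 3.5 kcal/mol.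

Solvent comes last. Going from the gas phase to a conductor-like polarizable continuum model of acetonitrile at B3LYP-D3(BJ)/def2-SVP, in electronic energy, moves the barrier, counted from the separated molecules, by 0.1 kcal/mol: the two values count as about the same, and going from the gas phase to the SMD (solvation model based on density) continuum model of acetonitrile at B3LYP-D3(BJ)/def2-SVP, in electronic energy, moves the barrier, counted from the separated molecules, by 0.2 kcal/mol: the two values count as about the same. On the toluene side, going from the gas phase to a conductor-like polarizable continuum model of toluene at B3LYP-D3(BJ)/def2-SVP, in electronic energy, moves the barrier, counted from the separated molecules, by 0.0 kcal/mol: the two values count as about the same, and going from the gas phase to the SMD (solvation model based on density) continuum model of toluene at B3LYP-D3(BJ)/def2-SVP, in electronic energy, moves the barrier, counted from the separated molecules, by 0.4 kcal/mol: the two values count as about the same.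

Last question: where does the step lead? The calculation finds a reaction energy of 2.9 kcal/mol in electronic energy between the separate, relaxed molecules of the two sides at ωB97M-V/def2-TZVP//B3LYP-D3(BJ)/def2-SVP in the gas phase. The blind forecast of -4.0 kcal/mol for the reaction energy in electronic energy between the separate, relaxed molecules of the two sides at ωB97M-V/def2-TZVP//B3LYP-D3(BJ)/def2-SVP in the gas phase came out 6.9 kcal/mol too low. The step ends on a reaction energy of 3.5 kcal/mol in electronic energy between the minima at the two ends of the path at ωB97M-V/def2-TZVP//B3LYP-D3(BJ)/def2-SVP in the gas phase. It also has a reaction energy of 5.2 kcal/mol in electronic energy between the minima at the two ends of the path at B3LYP-D3(BJ)/def2-SVP in the gas phase.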